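In `C[C:3]#[N+:6][O-:8].COC[CH:1]=[S:2]>>COC[C@H:1]1[O:8][N:6]=[C:3](C)[S:2]1`, two bonds have to be made, C3-S2 and O8-C1.

The step drawn here, read from left to right, is a 1,3-dipolar cycloaddition of a nitrile oxide to a thiocarbonyl group.

What are the two molecules on the left? The nitrile oxide has a methyl group on C3 and a triple bond from C3 to N6; N6 bears the positive formal charge, and O8, bonded to N6, the negative one. The thioaldehyde has a double bond from C1 to S2, and C1 also carries one hydrogen and a methoxymethyl group.

What stands on the right? It is one molecule, `COC[C@H:1]1[O:8][N:6]=[C:3](C)[S:2]1`, with a ring of five atoms running C1, O8, N6, C3, S2 and no formal charges. C1 is a stereocentre, drawn with one configuration.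

Which bonds are gone? No atom leaves its partner. S2-C1 drops to a single bond, and C3-N6, triple on the left, is drawn double on the right.

All energies are electronic energies in the gas phase; both levels are run on one set of geometries, from B3LYP-D3(BJ)/def2-SVP; by reaction energy is meant the difference between the separate, relaxed molecules of the two sides. From B3LYP-D3(BJ)/def2-SVP to B3LYP-D3(BJ)/def2-TZVP this step's reaction energy goes from -43.6 kcal/mol to -41.2 kcal/mol: a shift of +2.4 kcal/mol. Over 71 counted steps of this class, the median shift is +2.3 kcal/mol, with eight of ten between +1.0 kcal/mol and +3.2 kcal/mol; among those counted, this step lies inside that span. With a further step of this class in hand, add 2.3 kcal/mol to its reaction energy at B3LYP-D3(BJ)/def2-SVP to estimate the one at B3LYP-D3(BJ)/def2-TZVP, usually to within 1.3 kcal/mol, as far as that span reaches from the median; such a margin covers the move from one level to the other and says nothing of the error left at the second. For this step the rule yields -43.6 kcal/mol plus 2.3 kcal/mol, that is -41.3 kcal/mol; at B3LYP-D3(BJ)/def2-TZVP the calculation gives -41.2 kcal/mol, 0.1 kcal/mol away, inside the margin.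

How often such an estimate holds was counted on some computed cases of the class; for further cases it may hold less often.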